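I start from what the forecaster could see. It had the drawn structures, the list of bonds that change, the method and the medium. It had no energy, no length and no bond order. I put myself in the same place and read the structures.

The reactant is `[O:5]1[CH2:3][O:7][C@@H:1]2[CH2:8][C@H:9]12`. A five-membered ring holds O5, C3, O7, C1 and C9. A three-membered ring holds C1, C8 and C9. The two rings share the edge between C1 and C9. The products are `[O:7]=[CH:1][CH:9]=[CH2:8]` and `[O:5]=[CH2:3]`. I go through the bonds. C8-C1 breaks. C9-O5 breaks. C3-O7 breaks. Three bonds break in this step. In return C8-C9 rises to a double bond. O5-C3 rises to a double bond. O7-C1 rises to a double bond. C3 and O5 leave as one small molecule. The other four reacting atoms stay in one chain. At the saddle point the reacting atoms form a ring of six atoms.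

Now the forecast. The forecaster reasoned that opening the small ring and parting two carbon-oxygen bonds would push the reaction forward, but it mistook those two bonds for weak ones, when they are ordinary strong single bonds that cost energy to part. It reasoned that stretching three bonds in one motion would cost energy, and that the conjugated product would pay back only near the end. The forecaster judged that push and cost would roughly balance, and from that balance it guessed its barrier. The forecaster thought that O7 would lend electron density to C1, so that C8-C1 could loosen first. It expected C8-C1 to be stretched beyond a normal ring distance. It expected C9-O5 to be stretched somewhat less. Both should stay short of full separation. The forecaster pictured a saddle point midway between the two ends of the path.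

I turn to the optimised structures, bond by bond. I commit to C8-C1. The calculation starts from C8-C1 measuring 1.52 Å at the reactant end of the path. At the saddle point it finds C8-C1 measuring 2.19 Å at the transition state. On this carbon-carbon distance, the forecast of 2.10 Å for C8-C1 is 0.09 Å shorter than the calculated value and counts as a hit.

Next bond. The minimum has C9-O5 measuring 1.40 Å at the reactant end of the path. The saddle point has C9-O5 measuring 1.73 Å at the transition state. The forecast of 1.95 Å for C9-O5 is 0.22 Å longer than the calculated value.

The third breaking bond had no number attached in the forecast. I note it anyway. The computed geometries show C3-O7 measuring 1.41 Å at the reactant end of the path and C3-O7 measuring 1.66 Å at the transition state.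

Lengths alone do not tell me how much bonding is left. I need bond orders, and a convention for them: bond orders are Wiberg bond orders in the IAO basis and charges are IAO charges, at B3LYP-D3(BJ)/def2-SVP. Among the breaking bonds the saddle point carries C8-C1 with a bond order of 0.37 at the transition state, C9-O5 with a bond order of 0.51 and C3-O7 with a bond order of 0.63. The bonds that take up double-bond character come next, with C8-C9 with a bond order of 1.35, O5-C3 with a bond order of 1.27 and O7-C1 with a bond order of 1.41. How far is each breaking bond on its way? C8-C1 stands at 63% of its change in bond order. C9-O5 stands at 47% of its change in bond order. C3-O7 stands at 35% of its change in bond order. The mean is what I want for the place of the saddle point: on average the three breaking bonds stand at 49% of their change in bond order. As to where it lies on the path, the blind forecast that the transition state would be central holds: this is a central transition state.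

One check on the motion through the saddle point. The vibrational analysis yields a single imaginary frequency of 593i cm-1. In that mode, C9-O5 makes up 60% of the stretching of the three breaking bonds in the imaginary mode.

Energy remains. I fix the convention before any value: barriers are counted from the minimum at the reactant end of the path; unless something else is named they are given in electronic energy, in the gas phase, at ωB97M-V/def2-TZVP//B3LYP-D3(BJ)/def2-SVP. The two ends of the path are separated by a reaction energy of 0.7 kcal/mol in electronic energy between the minima at the two ends of the path at ωB97M-V/def2-TZVP//B3LYP-D3(BJ)/def2-SVP in the gas phase. The climb to the saddle point is a barrier in electronic energy above the minimum at the reactant end of the path at ωB97M-V/def2-TZVP//B3LYP-D3(BJ)/def2-SVP in the gas phase that comes to 47.5 kcal/mol. For that height, the blind forecast of 40.0 kcal/mol for the barrier in electronic energy above the minimum at the reactant end of the path at ωB97M-V/def2-TZVP//B3LYP-D3(BJ)/def2-SVP in the gas phase lies 7.5 kcal/mol under the calculated value.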